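Notes to self: one pair, one change. Start with the drawing of the first member: `C/[C:2](c1ccccc1Cl)=[S+:1]\[O-:9].FC(F)(F)[C:7]#[CH:5]>>C[C@:2]1(c2ccccc2Cl)[S:1][O:9][C:7](C(F)(F)F)=[CH:5]1`. C2 carries a methyl group and a 2-chlorophenyl group, and it is double-bonded to S1. S1 carries O9, with a formal positive charge on S1 and a formal negative charge on O9. In the partner, `[CH:5]#[C:7]C(F)(F)F`, C5 is the terminal carbon with its hydrogen and C7 holds the trifluoromethyl group. C2-C5 and O9-C7 are the two bonds that form, C2-S1 drops to a single bond, C5-C7 drops from a triple to a double bond, and the product has a ring of five atoms. Now the second member: `C/[C:2](C1OCCO1)=[S+:1]\[O-:9].FC(F)(F)[C:7]#[CH:5]>>C[C@@:2]1(C2OCCO2)[S:1][O:9][C:7](C(F)(F)F)=[CH:5]1`. The 1,3-dioxolan-2-yl group replaces the 2-chlorophenyl group on C2. The one change therefore sits directly on an atom that gets a new bond.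

The forecaster reasoned that the 2-chlorophenyl ring would conjugate with the carbon-sulfur double bond in the reactant, and that this conjugation would be lost as C2 turned tetrahedral. The forecaster expected this loss to raise the barrier. It reasoned that the ortho chlorine would stand near the path of C5 and repel the incoming alkyne. The forecaster pictured the 1,3-dioxolan-2-yl group as saturated, with no pi system to give up. It thought that group could rotate out of the way of the alkyne. The forecaster concluded that the 1,3-dioxolan-2-yl member would have the lower barrier, and it guessed a definite gap between the two.

The level is ωB97M-V/def2-TZVP//B3LYP-D3(BJ)/def2-SVP in the gas phase and the energies are given in electronic energy, unless something else is named; a barrier is counted from the separated molecules. The blind forecast that the 1,3-dioxolan-2-yl member would have the lower barrier does not hold: the barrier in electronic energy above the separated molecules at ωB97M-V/def2-TZVP//B3LYP-D3(BJ)/def2-SVP in the gas phase for the 1,3-dioxolan-2-yl member, 20.6 kcal/mol, is higher than that for the 2-chlorophenyl member, 19.5 kcal/mol. As for the size of the gap, the blind forecast of 2.0 kcal/mol for the gap by which the 1,3-dioxolan-2-yl member would lie below the other, both barriers taken in electronic energy above the separated molecules at ωB97M-V/def2-TZVP//B3LYP-D3(BJ)/def2-SVP in the gas phase, came out 3.1 kcal/mol too large. For the swap on C2, the barrier in electronic energy above the separated molecules at ωB97M-V/def2-TZVP//B3LYP-D3(BJ)/def2-SVP in the gas phase of the 2-chlorophenyl member lies 1.1 kcal/mol below that of the 1,3-dioxolan-2-yl member.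

Now the two saddle points. The swapped group stands on C2. The bond to ask about next is C2-C5. In the calculation, C2-C5 at the transition state of the 2-chlorophenyl member, 2.25 Å, is longer than that bond at the transition state of the 1,3-dioxolan-2-yl member, 2.21 Å. O9 is two bonds from C2, through S1. For the other new bond the optimised structures have O9-C7 at 2.09 Å at the transition state of the 2-chlorophenyl member and O9-C7 at 2.12 Å at the transition state of the 1,3-dioxolan-2-yl member.

Then progress along the bonds. By bond order is meant the Wiberg bond order in the IAO basis, at B3LYP-D3(BJ)/def2-SVP. The two members are about the same in the mean share of their change in bond order that the two forming bonds have made and the synchronicity, all at the transition state. The transition state is early in both members.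

Where the step ends, the calculation has it that the reaction energy in electronic energy between the separate, relaxed molecules of the two sides at ωB97M-V/def2-TZVP//B3LYP-D3(BJ)/def2-SVP in the gas phase for the 2-chlorophenyl member, -55.8 kcal/mol, is higher than that for the 1,3-dioxolan-2-yl member, -56.9 kcal/mol. And the barriers once more, from the level behind the geometries: the barrier in electronic energy above the separated molecules at B3LYP-D3(BJ)/def2-SVP in the gas phase for the 1,3-dioxolan-2-yl member, 10.7 kcal/mol, and that for the 2-chlorophenyl member, 11.0 kcal/mol, are about the same.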